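`C[CH:4](O)[NH:3][CH:2](O)[CH2:8]C`

C8-H4 forms, C2-C8 and C4-H4 break, and C4-N3 changes its order, all in `C[CH:4](O)[NH:3][CH:2](O)[CH2:8]C>>C/[C:4](O)=[NH+:3]\[CH-:2]O.C[CH3:8]`. This step is classed by the bonds that change in it: a carbon-hydrogen bond forms, a carbon-carbon bond breaks, a carbon-hydrogen bond breaks and a carbon-nitrogen single bond becomes a double bond; the other members are steps that start from one molecule, taken from two public data sets and computed anew, that share this pattern. In the steps of one class the same bonds change and the same ones share an atom; the members have at most 10 non-hydrogen atoms.

The reactant is one open-chain molecule, a secondary amine: N3 carries a single hydrogen and is bonded to the two carbons C2 and C4. Both of these carbons bear a hydroxyl group. C4 also bears a methyl group and H4. C2 also bears a hydrogen and an ethyl group, attached through its methylene carbon C8. Three atoms, C2, N3 and C4, stand between C8 and H4 in the drawing. C2-C8 breaks, which takes the ethyl group off C2. C4-H4 breaks, which takes H4 off C4. C8-H4 forms, joining that hydrogen to the methylene carbon of the ethyl group, and this new bond makes ethane, one of the two products. C4-N3 rises to a double bond. In the other product, N3 carries a formal positive charge and C2 a formal negative charge, and the molecule as a whole is neutral. C4 now has three neighbours: the methyl carbon, the hydroxyl oxygen and N3. C2 has three as well: N3, the hydroxyl oxygen and its hydrogen.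

Both barriers count from the minimum at the reactant end of the path, at B3LYP-D3(BJ)/def2-SVP, with geometries and harmonic frequencies of that level, as an ideal gas at 298.15 K and 1 atm; in this class one molecule passes through the saddle point. To reach a free energy of activation the electronic barrier is corrected for zero-point energy, for thermal enthalpy and, through minus the temperature times its change, for entropy. -7.1 kcal/mol: that is the correction of this step, whose barrier is 77.3 kcal/mol in electronic energy and 70.2 kcal/mol in free energy. By itself the entropy term is -1.1 kcal/mol: on one molecule's way to the saddle point, translation and nearly all rotation stay as they were. In the 69 steps counted for this class the median correction is -6.3 kcal/mol, four in five from -7.3 kcal/mol to -4.1 kcal/mol; this step's correction lies inside that range. For a further step of the class: its electronic barrier less 6.3 kcal/mol, margin 2.2 kcal/mol: enough in at least four of five counted steps. The rule's answer for this step is 71.0 kcal/mol, the calculated barrier 70.2 kcal/mol; they part by 0.8 kcal/mol: inside the margin. This step's electronic barrier is better taken from ωB97M-V/def2-TZVP, which on the same geometries gives 87.8 kcal/mol.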